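Notes to self, drawn structures before anything else: `c1(cc(C)cc(c1C1C(N2CCOCCN2C1=O)=O)CC)[C:9]#[CH:1].[N-:6]=[N+:5]=[N:8]c1ccc(cc1)OC>>[n:5]1[n:6][c:9](-c2cc(cc(c2C2C(N3N(CCOCC3)C2=O)=O)CC)C)[cH:1][n:8]1-c1ccc(cc1)OC`.

As drawn, the step is a cycloaddition of an azide to a terminal alkyne that gives the 1,4-triazole.

Reading the left side: the substrate carries a terminal alkyne, with C1 bearing the hydrogen and C9 joined to the aryl ring. That ring also bears an ethyl group, a methyl group and, right next to the alkyne carbon, a ring with two carbonyl groups. In the anisyl azide the chain runs N8, N5, N6, with N8 on the methoxyphenyl ring and N6 at the open end. On the right, C1-N8 and C9-N6 are new bonds, and the triazole ring holds C1, C9, N6, N5 and N8. In the product C1 carries the ring hydrogen, N8 the methoxyphenyl ring and C9 the aryl ring.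

The forecaster was shown the structures, the changing bonds, the method and what was asked, and no number. The forecaster judged the alkyne to be without strong activation. It expected the group next to C9 to hinder the approach only modestly. The forecaster reasoned from simple azide and alkyne pairs. Conjugation on both partners should bring the barrier a little under theirs. Dispersion contact between two large molecules would count in full, with no entropy penalty. The forecaster reasoned that the unhindered terminal carbon C1 could approach closely, so C1-N8 should be the more advanced bond. It expected C9-N6 to be the less advanced bond, since the aryl ring on C9 could stabilise character developing there.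

OrbMol v2 (a neural network potential) supplied both energies and geometries. The potential stands in for ωB97M-V/def2-TZVPD. A small network trained on like steps at the potential's target DFT level corrected geometries and energies alike. To be clear on the energies, gas-phase electronic energy is meant, counted from the separate molecules. For the overall change the calculation gives a reaction energy that comes to -72.8 kcal/mol between the isolated, relaxed molecules of both sides. The saddle point comes with a barrier of 16.2 kcal/mol. The blind guess of 16.0 kcal/mol for the barrier lies 0.2 kcal/mol under the calculated value. The barrier rests on a single starting conformer.

Now the bonds. GFN2-xTB gave both the charges and the Wiberg bond orders. In the reactants C1-C9 is drawn as a triple bond, and N8-N5 and N5-N6 are drawn as double bonds. Those three show a bond order of 2.51 for C1-C9 at the transition state, a bond order of 1.40 for N8-N5 and a bond order of 2.12 for N5-N6. The two forming bonds show a bond order of 0.28 for C1-N8 and a bond order of 0.26 for C9-N6.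

Then the distances, with the finished ring as reference. The product has C1-N8 at 1.35 Å at the path's end and C9-N6 at 1.36 Å at the end of the path. The computed saddle point has a C1-N8 separation of 2.09 Å. The forecast of 2.08 Å for C1-N8 is 0.01 Å shorter than the calculated value. Its partner bond stands at the same saddle point with C9-N6 of length 2.17 Å at the saddle. The guess of 2.25 Å for C9-N6 is 0.08 Å longer than the calculated value.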